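What bonds change in the step `C[N:6]([N:2]=[CH2:7])[CH:5]=O>>C[N-:6][N+:2]([CH:5]=O)=[CH2:7]`, and where does its barrier stand among steps of its class?

As drawn, N2 and N6 are two neighbouring nitrogens joined by a single bond. N6 bears a methyl group and a formyl group, attached through C5, while N2 bears the methylene end C7 through a double bond. C5 is the formyl carbon, with one hydrogen and a doubly bonded oxygen, and C7 is a terminal carbon with two hydrogens. The reactant `C=NN(C)C=O` is a hydrazone of formaldehyde and carries no formal charges. Neither molecule as drawn contains a ring. What is called its class here: steps of two public data sets, computed anew, whose bonds form, break and change in order between the same elements and in the same pattern as this one's.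

In this step the formyl group leaves one nitrogen for the other. The N6-C5 bond breaks, and in the same step the C5-N2 bond forms. C5 keeps its hydrogen and its oxygen and exchanges one nitrogen neighbour for the adjacent one. One bond forms and one breaks. The methyl group remains on N6, and the bond between the two nitrogens is drawn single on both sides. C7-N2 is drawn as a double bond on both sides. New in the product `[CH2:7]=[N+:2]([CH:5]=O)[N-:6]C` is the attachment of the formyl group to N2, which now bears C7, C5 and N6 and a formal positive charge. N6 now bears the methyl group, its bond to N2 and a formal negative charge. This product is an azomethine imine, neutral overall, with its two formal charges on neighbouring atoms.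

Gas phase, electronic energies, barriers from the minimum at the reactant end of the path; the geometries come from B3LYP-D3(BJ)/def2-SVP. From B3LYP/def2-SVP to B3LYP-D3(BJ)/def2-SVP this step's barrier goes from 54.5 kcal/mol to 55.0 kcal/mol: by +0.5 kcal/mol. Over 59 steps of the class, computed alike, that change has a median of +0.3 kcal/mol; its middle eight tenths run from -0.6 kcal/mol to +0.7 kcal/mol: this step lies inside that span. The class's median move, +0.3 kcal/mol, is small: what counts on a next step of this class computed alike is the allowance: the barrier at B3LYP/def2-SVP with the median added came within 0.9 kcal/mol of the barrier at B3LYP-D3(BJ)/def2-SVP in eight of ten or more of these steps. This step's own sum, 54.8 kcal/mol, misses its barrier at B3LYP-D3(BJ)/def2-SVP by 0.2 kcal/mol: within the allowance; with nothing added the two barriers lie 0.5 kcal/mol apart; this step is one of the 59 steps counted.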